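What sits on the reacting atoms of `C[Si](C)(C)C[C:3]1=[CH:4][CH2:8][O:6][C:1](=O)[CH2:5]1`? C3 bears the trimethylsilylmethyl group and is drawn with a double bond to C4. C1 is a carbonyl carbon, bonded to O6 and to C5. C5 and C8 are both methylene groups. The ring of this molecule has six atoms.

The step drawn here, read from left to right, is a retro-hetero-Diels-Alder loss of carbon dioxide from a 3,6-dihydro-2-pyranone to a diene.

What has to change for that to happen? C5-C1 and C8-O6 break. C5-C3, C4-C8 and O6-C1 each rise to a double bond, and C3-C4 drops to a single bond. That leaves the diene `C=CC(=C)C[Si](C)(C)C` and `O=C=O`.

What could be foreseen from the drawing alone? The forecaster pictured one transition state with both ring bonds stretched. It reasoned that growing conjugation and the forming pi bond to carbon dioxide would partly repay the bond breaking. The forecaster thought the silylmethyl group would lower the barrier slightly. For the overall balance, the forecaster reasoned that two sigma bonds would be traded for two pi bonds. It expected the products to lie above the reactant in electronic energy.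

Before any number can mean anything, its yardstick must be fixed: barriers are counted from the reactant at its lowest located minimum; unless something else is named they are given in electronic energy, in the gas phase, at ωB97M-V/def2-TZVP//B3LYP-D3(BJ)/def2-SVP. On that footing the calculation finds a barrier in electronic energy above the reactant at its lowest located minimum at ωB97M-V/def2-TZVP//B3LYP-D3(BJ)/def2-SVP in the gas phase that comes to 39.0 kcal/mol. The blind forecast of 38.0 kcal/mol for the barrier in electronic energy above the reactant at its lowest located minimum at ωB97M-V/def2-TZVP//B3LYP-D3(BJ)/def2-SVP in the gas phase was 1.0 kcal/mol too low, which counts as a hit. The two ends of the step are separated by a 3.5 kcal/mol reaction energy in electronic energy between the separate, relaxed molecules of the two sides at ωB97M-V/def2-TZVP//B3LYP-D3(BJ)/def2-SVP in the gas phase. The blind forecast of 3.0 kcal/mol for the reaction energy in electronic energy between the separate, relaxed molecules of the two sides at ωB97M-V/def2-TZVP//B3LYP-D3(BJ)/def2-SVP in the gas phase was 0.5 kcal/mol too low, which counts as a hit.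

But is a bare electronic energy the right quantity to quote? Zero-point energy is the vibrational energy that a molecule keeps even in its lowest state. Once that term is included, the step shows a barrier in electronic energy with zero-point energy above the reactant at its lowest located minimum at ωB97M-V/def2-TZVP//B3LYP-D3(BJ)/def2-SVP in the gas phase that comes to 36.8 kcal/mol. What of enthalpy? Here the answer is a barrier in enthalpy above the reactant at its lowest located minimum at ωB97M-V/def2-TZVP//B3LYP-D3(BJ)/def2-SVP in the gas phase that comes to 36.8 kcal/mol. Free energy needs two further decisions, and the first concerns the low modes. Treating every mode as harmonic gives a barrier in free energy (harmonic, 1 atm) above the reactant at its lowest located minimum at ωB97M-V/def2-TZVP//B3LYP-D3(BJ)/def2-SVP in the gas phase that comes to 37.6 kcal/mol. The alternative treatment gives a barrier in free energy (low modes after Grimme, 1 atm) above the reactant at its lowest located minimum at ωB97M-V/def2-TZVP//B3LYP-D3(BJ)/def2-SVP in the gas phase that comes to 37.1 kcal/mol. The second decision is the standard state. For the harmonic treatment the change brings a barrier in free energy (harmonic, 1 M) above the reactant at its lowest located minimum at ωB97M-V/def2-TZVP//B3LYP-D3(BJ)/def2-SVP in the gas phase that comes to 37.6 kcal/mol. For the Grimme treatment it brings a barrier in free energy (low modes after Grimme, 1 M) above the reactant at its lowest located minimum at ωB97M-V/def2-TZVP//B3LYP-D3(BJ)/def2-SVP in the gas phase that comes to 37.1 kcal/mol.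

How firmly does the electronic barrier rest on the choice of functional and basis set? To find out, keep the structures and vary only those two. On the geometries optimised at B3LYP-D3(BJ)/def2-SVP, the saddle point's and those of the minima on both sides, the barrier in electronic energy above the reactant at its lowest located minimum in the gas phase comes to 32.7 kcal/mol at B3LYP-D3(BJ)/def2-SVP, 30.3 kcal/mol at B3LYP-D3(BJ)/def2-TZVP, 40.3 kcal/mol at ωB97X-D/def2-SVP, 37.8 kcal/mol at ωB97X-D/def2-TZVP and 39.0 kcal/mol at ωB97M-V/def2-TZVP. Each of the others can then be set against the level of the geometry. Going from B3LYP-D3(BJ)/def2-SVP to B3LYP-D3(BJ)/def2-TZVP//B3LYP-D3(BJ)/def2-SVP, in electronic energy in the gas phase, lowers the barrier, counted from the reactant at its lowest located minimum, by 2.4 kcal/mol. Going from B3LYP-D3(BJ)/def2-SVP to ωB97X-D/def2-SVP//B3LYP-D3(BJ)/def2-SVP, in electronic energy in the gas phase, raises the barrier, counted from the reactant at its lowest located minimum, by 7.6 kcal/mol. Going from B3LYP-D3(BJ)/def2-SVP to ωB97X-D/def2-TZVP//B3LYP-D3(BJ)/def2-SVP, in electronic energy in the gas phase, raises the barrier, counted from the reactant at its lowest located minimum, by 5.2 kcal/mol.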